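Both reactants, `[O:10]=[C:8]1[O:1][C:6](c2ccc(F)cc2)=[C:4](Cl)[C:3]1=[O:2]` and `[O:10]=[C:8]1[O:1][C:6](Br)=[C:4](Cl)[C:3]1=[O:2]`, are drawn as five-membered rings of O1, C8, C3, C4 and C6. C8 bears O10 and C3 bears O2 as carbonyl oxygens, C4 bears chlorine, and C6 bears the one group that differs: 4-fluorophenyl in one member, bromine in the other. In the step, O1-C8 and C8-C3 break, and C8 departs with O10 as carbon monoxide. What stays behind is `[O:2]=[C:3]=[C:4](Cl)[C:6](=[O:1])c1ccc(F)cc1` or `[O:2]=[C:3]=[C:4](Cl)[C:6](=[O:1])Br`, in which O1-C6 rises to a double bond, C3-C4 rises to a double bond and C4-C6 drops to a single bond, while in the departing carbon monoxide C8-O10 rises to a triple bond. The varied group thus sits on an atom that stays bonded to O1 and C4 throughout, and that atom stands next to O1, the ring atom that parts from C8. This discussion concerns these two members alone.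

The forecaster reasoned that C6 would be the site of the heaviest electronic reorganisation. The forecaster expected an aryl ring to spread charge along the developing acyl-ketene chain and to donate into an electron-poor centre at C6. The forecaster expected a conjugated aryl ketone to form, and it reasoned that this conjugation would favour the transition state over the reactant. The forecaster judged bromine to be mainly an inductive withdrawer, and it argued that the acyl bromide would be a poorly stabilised carbonyl. Bromine should also draw density from O1 and hinder the release of C8. The forecaster concluded that the 4-fluorophenyl member would have the lower barrier, and that a definite gap would separate the two members.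

Barriers are counted from the reactant at its lowest located minimum; unless something else is named they are given in electronic energy, in the gas phase, at ωB97M-V/def2-TZVP//B3LYP-D3(BJ)/def2-SVP. On the direction of the effect, the blind forecast that the 4-fluorophenyl member would have the lower barrier does not hold: the barrier in electronic energy above the reactant at its lowest located minimum at ωB97M-V/def2-TZVP//B3LYP-D3(BJ)/def2-SVP in the gas phase for the 4-fluorophenyl member, 33.0 kcal/mol, is higher than that for the bromo member, 22.6 kcal/mol. Its size comes next: the blind forecast of 3.0 kcal/mol for the gap by which the 4-fluorophenyl member would lie below the other, both barriers taken in electronic energy above the reactant at its lowest located minimum at ωB97M-V/def2-TZVP//B3LYP-D3(BJ)/def2-SVP in the gas phase, came out 13.4 kcal/mol too large. In the calculation, the barrier in electronic energy above the reactant at its lowest located minimum at ωB97M-V/def2-TZVP//B3LYP-D3(BJ)/def2-SVP in the gas phase of the bromo member lies 10.4 kcal/mol below that of the 4-fluorophenyl member.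

The two transition states can now be set side by side. The bond orders are of Wiberg's kind, in the IAO basis, at B3LYP-D3(BJ)/def2-SVP. O1 stands next to C6. The breaking bond to ask about at this atom is O1-C8. At the saddle point, O1-C8 at the transition state of the bromo member, 2.20 Å, is longer than that bond at the transition state of the 4-fluorophenyl member, 2.16 Å. Then comes the other breaking bond: C8-C3 at the transition state of the bromo member, 2.00 Å, is shorter than that bond at the transition state of the 4-fluorophenyl member, 2.15 Å.

Bond orders place the two breaking bonds relative to each other within each member. At the transition state of the 4-fluorophenyl member, C8-C3 is less advanced than O1-C8, and at the transition state of the bromo member, C8-C3 is less advanced than O1-C8. Turning to the extent of change, on average the two breaking bonds stand at 74% of their change in bond order at the transition state of the 4-fluorophenyl member, while on average the two breaking bonds stand at 69% of their change in bond order at the transition state of the bromo member. How evenly the two bonds change is a separate question, and the synchronicity at the transition state of the bromo member, 0.78, is smaller than that at the transition state of the 4-fluorophenyl member, 0.89. On the position along the path, the transition state is late in both members.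

The step ends at carbon monoxide and the ketene of each member, and the reaction energy in electronic energy between the separate, relaxed molecules of the two sides at ωB97M-V/def2-TZVP//B3LYP-D3(BJ)/def2-SVP in the gas phase for the bromo member, 6.5 kcal/mol, is lower than that for the 4-fluorophenyl member, 20.5 kcal/mol. With the energies taken at the geometry's own level, the barrier in electronic energy above the reactant at its lowest located minimum at B3LYP-D3(BJ)/def2-SVP in the gas phase for the bromo member, 21.7 kcal/mol, is lower than that for the 4-fluorophenyl member, 35.4 kcal/mol.

Which distance at the transition state goes along with the barrier in this pair?

In this pair the lower barrier in electronic energy above the reactant at its lowest located minimum at ωB97M-V/def2-TZVP//B3LYP-D3(BJ)/def2-SVP in the gas phase goes with the shorter C8-C3 distance at the transition state.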